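`CC[C:9]#[N+:5][CH2-:1].C[N:7]=[CH2:4]>>CC[C:9]1=[N:5][CH2:1][N:7](C)[CH2:4]1`

`[CH:9]#[N+:5][CH2-:1].C[N:7]=[CH2:4]>>C[N:7]1[CH2:1][N:5]=[CH:9][CH2:4]1`

The two reactions shown share their class: either one, taken from left to right as drawn, is a 1,3-dipolar cycloaddition of a nitrile ylide to an imine.

In both the ethyl member and the hydrogen member, the imine `[CH2:4]=[N:7]C` stands on the left-hand side. Beside it stands a nitrile ylide: `[CH2-:1][N+:5]#[C:9]CC` in the ethyl member, `[CH:9]#[N+:5][CH2-:1]` in the hydrogen member. The right-hand side of each is one molecule with a five-membered ring: `CC[C:9]1=[N:5][CH2:1][N:7](C)[CH2:4]1` for the ethyl member, `C[N:7]1[CH2:4][CH:9]=[N:5][CH2:1]1` for the hydrogen member. In both members the right-hand side has two bonds that the left-hand side lacks, C9-C4 and C1-N7. The C4-N7 double bond of the imine drops to a single bond in the ring, and the carbon-nitrogen triple bond of the ylide stands as a double bond there. No link between two atoms on the left-hand side is gone on the right. The one change of group lies on C9: the ethyl member carries an ethyl group there, the hydrogen member a hydrogen atom. On each side, that group sits directly on an atom whose bonds change: at the end of the triple bond on the left, on a ring atom bonded to C4 on the right.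

The reaction energies compared come from the single level B3LYP-D3(BJ)/def2-SVP, for the gas phase; either member's reaction energy is a difference between the separate, relaxed molecules of the two sides: right-hand side less left-hand side; which member has the lower, that is the more negative, reaction energy is said only for differences above 1.0 kcal/mol; neither kind of energy has structures of its own: structures and harmonic frequencies are those of B3LYP-D3(BJ)/def2-SVP; each free energy is that of ideal gases at 1 atm and 298.15 K; both reactions join two molecules into one; the entropy lost with the free motion of two molecules enters only the free energy, with a plus sign.

Taken in electronic energy, the reaction energy is -64.8 kcal/mol in the ethyl member's case and -62.7 kcal/mol in the hydrogen member's; the ethyl member's reaction energy is the lower of the two, by 2.1 kcal/mol.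

In free energy the ethyl member shows a reaction energy of -45.8 kcal/mol, the hydrogen member one of -44.1 kcal/mol; the ethyl member's reaction energy is the lower of the two, by 1.7 kcal/mol.

On paper, the hydrogen member's reaction forwards and the ethyl member's backwards add up to an exchange, whose energy is the hydrogen member's reaction energy less the ethyl member's.

On going from electronic energy to free energy the reaction energy of the ethyl member shifts by +19.0 kcal/mol, the one of the hydrogen member by +18.6 kcal/mol: the difference goes from +2.1 kcal/mol to +1.7 kcal/mol, a change of 0.4 kcal/mol.

For 41 pairs from 41 reactions of the class, 0.3 kcal/mol is the median size of a difference's change, 19.2 kcal/mol that of a reaction energy's shift; in eight pairs out of ten the change is 0.5 kcal/mol or less; of 35 pairs with a lower member in electronic energy, that member is still the lower in free energy in 32, the other one in none, and the call is too close in 3; that count includes this pair.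

For a pair of the class that was not counted, take the difference as it stands in electronic energy and use that value in free energy: eight pairs out of ten stay within 0.5 kcal/mol; of the 35 ranked pairs the ranking survives in 32; one reaction energy alone shifts by 19.2 kcal/mol in the median, at least double the 0.3 kcal/mol of a difference; the accuracy of the harmonic treatment is not what these counts test.

Held against that rule, this pair's difference changes by 0.4 kcal/mol, within the rule's 0.5 kcal/mol; the ethyl member stays the lower member, in electronic energy and in free energy.

How often such an estimate holds was counted on some computed cases of the class; for further cases it may hold less often.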